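`[CH:7]#[N+:8][NH-:2].CO/[CH:9]=[CH:1]/C`

Two bonds have to be made, C7-C1 and N2-C9, and no bond of either partner has to be broken outright. The three-atom partner is `[CH:7]#[N+:8][NH-:2]`: a chain in which C7 carries one hydrogen, N8 in the middle carries the formal positive charge, and N2 at the other end carries one hydrogen and the formal negative charge. The alkene partner is `CO/[CH:9]=[CH:1]/C`: C9 bears the methoxy group, C1 bears a methyl group, and the two substituents stand trans across the double bond. The product is `CO[C@H:9]1[NH:2][N:8]=[CH:7][C@@H:1]1C`, a ring of five atoms in which C7 is joined to C1 and N2 to C9. As drawn, C7-N8 drops to a double bond and C1-C9 drops to a single bond. The whole change is `[CH:7]#[N+:8][NH-:2].CO/[CH:9]=[CH:1]/C>>CO[C@H:9]1[NH:2][N:8]=[CH:7][C@@H:1]1C`. The reacting atoms C7, N8, N2, C9 and C1 close a ring of five atoms at the transition state.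

The drawn structures leave several things open. Does the path run through an intermediate? Where on the path does the transition state lie? Do the two new bonds close together, or one after the other? How high is the barrier?

Some conventions come in front of the numbers: charges are IAO charges and bond orders are Wiberg bond orders in the IAO basis, and barriers are counted from the complex of the two partners; unless something else is named they are given in electronic energy, in the gas phase, at B3LYP-D3(BJ)/def2-SVP.

The walk along the path begins at the reactant end, where the thing to look at is the distance between the two pairs of atoms that are to be joined. In the calculation, at 1% of the stretch of the path in which the bonds change the electronic energy at B3LYP-D3(BJ)/def2-SVP in the gas phase is 5.7 kcal/mol above the complex of the two partners, with C7-C1 at 2.59 Å (bond order 0.07), N2-C9 at 2.80 Å (0.04).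

The next thing to look for is the top of the energy profile and its place on the path. On that place, the transition state lies at 25% of the stretch of the path in which the bonds change. The computed structure there is described by one point: at 25% of the stretch of the path in which the bonds change the electronic energy at B3LYP-D3(BJ)/def2-SVP in the gas phase is 10.1 kcal/mol above the complex of the two partners, with C7-C1 at 2.18 Å (bond order 0.32), N2-C9 at 2.61 Å (0.15). By the measure of bond progress, judged by how far the bond changes have come, the transition state is early. For the height of the saddle point the calculation gives a barrier of 10.1 kcal/mol in electronic energy above the complex of the two partners at B3LYP-D3(BJ)/def2-SVP in the gas phase. A single-point energy on the same geometry yields a barrier of 13.2 kcal/mol in electronic energy above the complex of the two partners at ωB97M-V/def2-TZVP//B3LYP-D3(BJ)/def2-SVP in the gas phase.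

Beyond the top, the question is whether the energy profile shows a second feature. On this, the path runs in one stage.

At the product end the ring is to be inspected once again, with the same two distances and their bond orders in view. There, at 99% of the stretch of the path in which the bonds change the electronic energy at B3LYP-D3(BJ)/def2-SVP in the gas phase is 46.1 kcal/mol below the complex of the two partners, with C7-C1 at 1.52 Å (bond order 0.99), N2-C9 at 1.63 Å (0.89).

What remains is the sequence of the two ring-closing bonds over the whole path. Each bond has its own midpoint of change: C7-C1 reaches half of its change at 35% of the stretch of the path in which the bonds change, and N2-C9 reaches half of its change at 59% of that stretch. As for the sequence, along the path N2-C9 lags behind C7-C1.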